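The groups on and next to the reacting atoms can be read straight off the drawing: `COc1ccccc1[C@:5]1(C)[CH2:3][C:9](=O)[O:6]1>>COc1ccccc1[C:5](C)=[CH2:3].O=[C:9]=[O:6]`. The step drawn here, read from left to right, is a loss of carbon dioxide from a beta-lactone ([2+2] cycloreversion to an alkene).

The starting material is built around a four-membered ring that runs from C5 to C3 to C9 to O6 and back to C5. C5 carries no hydrogen. Beyond its two ring bonds, to C3 and O6, it holds a methyl group and a benzene ring, and it is the one stereocentre of the molecule. That benzene ring has a methoxy group on the carbon next to the one joined to C5. C3 is a plain methylene, with two hydrogens and its bonds to C5 and C9. C9 is the carbonyl carbon of the lactone: it holds an oxygen outside the ring by a double bond, and its other two bonds go to C3 and O6. O6 is the ring oxygen, the link between C9 and C5.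

Two bonds of the ring must break, C3-C9 and C5-O6. They lie on opposite edges of the ring and share no atom. The other two edges stay, and each rises to a double bond: C3-C5 and O6-C9. One molecule thus gives two. In the alkene, C5 keeps its methyl group and its benzene ring and is no longer a stereocentre, while C3 is now a methylene end with both its hydrogens. C9 now bears two doubly bonded oxygens, O6 and the former carbonyl oxygen, and leaves as carbon dioxide. No hydrogen changes place anywhere in the step.

The geometries come from B3LYP-D3(BJ)/def2-SVP; the barriers, electronic energies in the gas phase, count from the reactant at its lowest located minimum. At B3LYP-D3(BJ)/def2-SVP this step's barrier is 30.1 kcal/mol, at ωB97M-V/def2-TZVP 37.2 kcal/mol: a move by +7.1 kcal/mol. Over 166 steps of the class, computed alike, that change has a median of +6.4 kcal/mol; its middle eight tenths run from +4.3 kcal/mol to +8.0 kcal/mol: this step lies inside that span. Add the class's median to a barrier at B3LYP-D3(BJ)/def2-SVP: in eight of ten or more of these steps the sum lay within 2.1 kcal/mol of the barrier at ωB97M-V/def2-TZVP; on a next step of the class allow for as much. For this step too the sum came within the allowance: 36.5 kcal/mol, 0.7 kcal/mol from its barrier at ωB97M-V/def2-TZVP.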